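In `COC(=O)C[C:7]1=[CH:6][O:3][C:1]1(C)C>>COC(=O)C[C:7]([CH:6]=[O:3])=[C:1](C)C`, the one bond that has to be broken is O3-C1, and nothing has to be made between atoms that start apart. Note to self: get the reactant straight. It is a four-membered ring of three carbons and one oxygen, with one double bond in the ring. Going round by labels: C1 is the saturated ring carbon, bonded to O3 and to C7, and it carries two methyl groups. O3 links C1 to C6. C6 is a ring alkene carbon with a single hydrogen on it, and C6-C7 is the drawn double bond. C7 is the other alkene carbon and carries the one substituent with any functionality, a methylene group leading to a methyl ester; the ester group sits one carbon away from the ring, not on it. In the same step, O3-C6 rises to a double bond, C7-C1 rises to a double bond and C6-C7 drops to a single bond. The product has no ring: C6 is now an aldehyde carbon with O3 as its carbonyl oxygen, and C1 bears no oxygen and is double-bonded to C7, which holds the aldehyde group.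

The numbers of 58 reactions of our own computing, each, as drawn, a four-electron ring opening of a 2H-oxete, stand together on a card (a summary in numbers, counted over reactions of one class) of this reaction's class; all of them start from 2H-oxete, 3-methyl-2H-oxete, or a 2,2-dimethyl-2H-oxete with a group at position 3. The setting: electronic energy, ωB97M-V/def2-TZVP//B3LYP-D3(BJ)/def2-SVP, the gas phase; a barrier is measured from the minimum at the reactant end of the path. With 27.9 kcal/mol as their median, eight of ten of the card's barriers fall between 25.6 kcal/mol and 30.1 kcal/mol. The card's test on itself: each member is left out in turn and given the median of the others; the mean absolute error is 1.4 kcal/mol, and 76% of the estimates lie within two kcal/mol. Left out in its turn, this reaction is given 27.9 kcal/mol. This reaction's own calculation finds a barrier of 28.8 kcal/mol. The range of eight in ten of the card's barriers has this one inside it. The estimate is 0.9 kcal/mol too low; this miss is smaller than the card's mean error, 1.4 kcal/mol. At the saddle point, O3-C1 spans 2.06 Å to 2.12 Å over the card's middle eight tenths, is estimated at 2.09 Å and calculated at 2.08 Å.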